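`C[C:5](=[O:8])/[C:4](c1cccnc1)=[C:1](/C)[CH3:2]`

Let me look at what is drawn. The carbonyl carbon C5 carries a methyl group and the oxygen O8. Beside it sits C4, which carries a pyridine ring and a double bond to C1. C1 carries two methyl groups. One of them is C2, and H2 is one of its hydrogens. I write the whole step down now: `C[C:5](=[O:8])/[C:4](c1cccnc1)=[C:1](/C)[CH3:2]>>C/[C:5]([OH:8])=[C:4](\c1cccnc1)[C:1](C)=[CH2:2]`.

As drawn, from left to right, this step is a [1,5] sigmatropic shift of hydrogen from a methyl group, cis to the carbonyl group, to the oxygen of an enone or enal, giving a dienol.

I read the changes off the drawing. H2 has to travel from carbon to oxygen. H2-C2 breaks. H2-O8 forms. C2-C1 rises to a double bond. C1-C4 drops to a single bond. C4-C5 rises to a double bond. C5-O8 drops to a single bond.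

That gives me one saddle point to price. I commit to my questions. How high does it stand? From which starting point do I count? How far does the number move when I change the level of theory? And when I change the medium?

Now I need an energy. What follows is electronic energy at ωB97M-V/def2-TZVP on geometries from B3LYP-D3(BJ)/def2-SVP in the gas phase wherever nothing else is named, with each barrier counted from the reactant at its lowest located minimum.

The calculation gives a 30.0 kcal/mol barrier above the reactant at its lowest located minimum, in electronic energy at ωB97M-V/def2-TZVP//B3LYP-D3(BJ)/def2-SVP in the gas phase.

Now the starting point. The path has a reactant end, and the minimum there is a starting point of its own. I count from that one too. The same saddle point now carries a 30.0 kcal/mol barrier above the minimum at the reactant end of the path, in electronic energy at ωB97M-V/def2-TZVP//B3LYP-D3(BJ)/def2-SVP in the gas phase.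

Next comes the level of theory. I hold the structures still and change only the energy method. Keeping the structures of the saddle point and of the minima on both sides as B3LYP-D3(BJ)/def2-SVP gave them, the barrier in electronic energy above the reactant at its lowest located minimum in the gas phase is 26.9 kcal/mol at B3LYP-D3(BJ)/def2-SVP, 29.4 kcal/mol at M06-2X/def2-TZVP, 25.2 kcal/mol at PBE0-D3(BJ)/def2-SVP and 30.0 kcal/mol at ωB97M-V/def2-TZVP.

I take the shifts one at a time. Set against B3LYP-D3(BJ)/def2-SVP, M06-2X/def2-TZVP//B3LYP-D3(BJ)/def2-SVP raises the barrier, counted from the reactant at its lowest located minimum, by 2.5 kcal/mol, both in electronic energy in the gas phase.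

Then the other one. Set against B3LYP-D3(BJ)/def2-SVP, PBE0-D3(BJ)/def2-SVP//B3LYP-D3(BJ)/def2-SVP lowers the barrier, counted from the reactant at its lowest located minimum, by 1.7 kcal/mol, both in electronic energy in the gas phase.

The medium comes next, with three continuum treatments to check. I start with the polar entry on my list of solvents. At B3LYP-D3(BJ)/def2-SVP, in electronic energy, the SMD (solvation model based on density) continuum model of acetonitrile in place of the gas phase moves the barrier, counted from the reactant at its lowest located minimum, by 0.9 kcal/mol, which counts as about the same.

Now I change both the solvent and the model. At B3LYP-D3(BJ)/def2-SVP, in electronic energy, a conductor-like polarizable continuum model of toluene in place of the gas phase moves the barrier, counted from the reactant at its lowest located minimum, by 0.5 kcal/mol, which counts as about the same.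

I keep that solvent and change the model once more. At B3LYP-D3(BJ)/def2-SVP, in electronic energy, the SMD (solvation model based on density) continuum model of toluene in place of the gas phase moves the barrier, counted from the reactant at its lowest located minimum, by 0.5 kcal/mol, which counts as about the same.

One question remains: where does the step lead? It leads to the dienol `[CH2:2]=[C:1](C)/[C:4](=[C:5](/C)[OH:8])c1cccnc1`, with the former H2 now on O8.

The step has a 9.5 kcal/mol reaction energy between the minima at the two ends of the path, in electronic energy at B3LYP-D3(BJ)/def2-SVP in the gas phase.

It also has an 8.5 kcal/mol reaction energy between the minima at the two ends of the path, in electronic energy at ωB97M-V/def2-TZVP//B3LYP-D3(BJ)/def2-SVP in the gas phase.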